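`COC(=O)[C:3](C#N)=[N+:6]=[N-:1].C[Se][CH:8]=[CH2:5]`

Five atoms, C3, N6, N1, C8 and C5, make up the ring of reacting atoms at the saddle point of this step: `COC(=O)[C:3](C#N)=[N+:6]=[N-:1].C[Se][CH:8]=[CH2:5]>>COC(=O)[C@@:3]1(C#N)[N:6]=[N:1][C@H:8]([Se]C)[CH2:5]1`. As drawn, from left to right, this step is a 1,3-dipolar cycloaddition of a diazo compound to an alkene.

The diazo compound is `COC(=O)[C:3](C#N)=[N+:6]=[N-:1]`. Its carbon C3 carries a methyl ester group, attached through the carbonyl carbon, and a cyano group, attached through its carbon, and it bears no hydrogen. C3 is double-bonded to N6, which bears a formal positive charge, and N6 is double-bonded to the end nitrogen N1, which bears a formal negative charge. The alkene is `C[Se][CH:8]=[CH2:5]`. Its carbon C8 carries one hydrogen and a selenium atom, whose other bond goes to a methyl group, while C5 is a methylene end with two hydrogens.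

C3-C5 is a new bond, joining the diazo carbon to the methylene end of the alkene. N1-C8 is another new bond, joining the end nitrogen to the alkene carbon that carries selenium. C3-N6 drops to a single bond. C5-C8 drops to a single bond. N6-N1 is drawn as a double bond on both sides of the arrow. The product, `COC(=O)[C@:3]1(C#N)[CH2:5][C@@H:8]([Se]C)[N:1]=[N:6]1`, is new in its five-membered ring, which contains two neighbouring nitrogens joined by that double bond and carries no formal charges. In this ring C3 bears the ester and cyano groups, C8 bears the selenium and one hydrogen, and both carbons are drawn as stereocentres.

Both barriers count from the separated molecules, at B3LYP-D3(BJ)/def2-SVP in the gas phase, with geometries and harmonic frequencies of that level; in this class two molecules meet at the saddle point. The energy that vibrations keep at absolute zero, the zero-point energy, differs between starting point and saddle point: that difference is added. This reaction's barrier: 16.7 kcal/mol in electronic energy, 17.8 kcal/mol with zero-point energy; the correction is +1.1 kcal/mol. Over 641 counted reactions of the class: a median of +1.6 kcal/mol, +1.2 kcal/mol to +2.0 kcal/mol for four in five. Adding 1.6 kcal/mol to the electronic barrier of each of these reactions gave the one with zero-point energy to within 0.4 kcal/mol in at least four cases in five: the margin to keep. This reaction's own sum, 18.3 kcal/mol, misses the computed 17.8 kcal/mol by 0.5 kcal/mol: outside the margin.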